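Start with the groups on the reacting atoms in `O=[C:6]=[CH:1]Cl.FC(F)C[CH:8]=[O:9]>>O=[C:6]1[C@H:1](Cl)[C@H:8](CC(F)F)[O:9]1`. The step drawn here, read from left to right, is a [2+2] cycloaddition of a ketene with a carbonyl compound to a beta-lactone. Take the ketene, `O=[C:6]=[CH:1]Cl`. What does it carry? C6 is its central carbon, with a double bond to an oxygen that bears no label and a double bond to C1, and it carries no other group. C1 carries a chlorine and a hydrogen. Now the partner, `[O:9]=[CH:8]CC(F)F`, an aldehyde. Its carbonyl carbon C8 has a double bond to O9 and carries a hydrogen. Next to C8 stands a methylene group, and that methylene carries a difluoromethyl group, with two fluorines on one carbon. So the fluorines stand two carbons away from C8, and neither of them is on a reacting atom.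

Which bonds change? Two bonds form between the molecules. C1-C8 forms, joining the chlorine-bearing carbon of the ketene to the aldehyde carbon. C6-O9 forms, joining the central carbon of the ketene to the aldehyde oxygen. And what becomes of the double bonds at these atoms? C1-C6 drops to a single bond, and C8-O9 drops to a single bond. The unlabelled oxygen on C6 keeps its double bond.

What is new in the product? A four-membered ring of C6, C1, C8 and O9. C6 is now a lactone carbonyl carbon, C1 bears the chlorine and a hydrogen, C8 bears a hydrogen and the fluorinated side chain, and O9 is the ring oxygen. Both C1 and C8 are drawn as stereocentres.

Gas phase, electronic energies, barriers from the separated molecules; the geometries come from B3LYP-D3(BJ)/def2-SVP. From B3LYP/def2-SVP to B3LYP-D3(BJ)/def2-SVP this step's barrier goes from 23.8 kcal/mol to 18.1 kcal/mol: by -5.7 kcal/mol. For that change the class's median is -5.8 kcal/mol over 357 steps computed alike; eight of ten lie between -7.6 kcal/mol and -4.4 kcal/mol; this step lies inside that span. What to allow for on a next step of this class computed alike: 1.8 kcal/mol around the barrier at B3LYP/def2-SVP with the class's median added, as in eight of ten or more of these steps. For this step too the sum came within the allowance: 18.0 kcal/mol, 0.1 kcal/mol from its barrier at B3LYP-D3(BJ)/def2-SVP.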